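A: Start at the reactant end, with a four-membered ring that carries a carbonyl group. The step as drawn is `O=[C:9]1[CH:6]=[CH:4][C@:1]1(F)C(F)F>>O=[C:9]=[CH:6]/[CH:4]=[C:1](/F)C(F)F`.

B: Walk me round the ring.

A: C9 is the carbonyl carbon. It is bonded to C6 and to C1. C6 and C4 share the ring's double bond, and each of them carries one hydrogen. C1 closes the ring and carries a fluorine and a difluoromethyl group.

B: And on the right-hand side?

A: An open chain. C9 stands between the oxygen and C6, with a double bond to each, and C4 and C1 are joined by a double bond.

B: So what has to change?

A: C9-C1 breaks. C9-C6 rises to a double bond, C4-C1 rises to a double bond, and C6-C4 drops to a single bond. Of the four, one bond breaks and none forms.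

B: Do the fluorine and the difluoromethyl group stay on C1?

A: Both stay there, and the oxygen stays on C9. C1 is a stereocentre as drawn on the left, and on the right it is a doubly bonded carbon.

A: As drawn, from left to right, this step is an electrocyclic ring opening of a cyclobutenone to a vinylketene.

B: Then the open questions. How high is the barrier? Where on the path does the transition state lie? Does the path run in one stage or in several? And how do the two ends of the path compare in energy?

A: We need the conventions for those. What follows is electronic energy at B3LYP-D3(BJ)/def2-SVP in the gas phase wherever nothing else is named, with each barrier counted from the minimum at the reactant end of the path. For the bonds, charges are IAO charges and bond orders are Wiberg bond orders in the IAO basis.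

B: Watch the ring bond that has to go, C9-C1. Where does it stand on the climb?

A: At 25% of the stretch of the path in which the bonds change the electronic energy at B3LYP-D3(BJ)/def2-SVP in the gas phase is 9.6 kcal/mol above the minimum at the reactant end of the path, with C9-C1 at 1.75 Å (bond order 0.75).

B: Where along the stretch is that bond half changed?

A: C9-C1 is half changed at 60% of the stretch of the path in which the bonds change.

B: Now the top of the path. Where is the transition state?

A: The transition state lies at 67% of that stretch, and judged by how far the bond changes have come, the transition state is late.

B: How high does it stand?

A: The calculation gives a barrier of 21.6 kcal/mol in electronic energy above the minimum at the reactant end of the path at B3LYP-D3(BJ)/def2-SVP in the gas phase, and beside it a barrier of 25.4 kcal/mol in electronic energy above the minimum at the reactant end of the path at ωB97M-V/def2-TZVP//B3LYP-D3(BJ)/def2-SVP in the gas phase.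

B: Does the profile divide into parts?

A: The path runs in one stage.

B: Past the transition state, look again at the ring bond. What remains of C9-C1?

A: At 96% of the stretch of the path in which the bonds change the electronic energy at B3LYP-D3(BJ)/def2-SVP in the gas phase is 14.0 kcal/mol above the minimum at the reactant end of the path, with C9-C1 at 2.45 Å (bond order 0.11). At 96% of that stretch the path is not yet at its end: the energy there lies 20.0 kcal/mol above the minimum at the product end of the path. The calculation gives a -6.0 kcal/mol reaction energy in electronic energy between the minima at the two ends of the path at B3LYP-D3(BJ)/def2-SVP in the gas phase.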